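`N#C[C:3]#[N+:1][O-:4].FC(F)(F)[C:9](c1ccco1)=[O:5]`

What changes in this reaction when the cyano group on C3 is swapped for a chloro group?

Let us begin with the two drawings: the cyano member, `N#C[C:3]#[N+:1][O-:4].FC(F)(F)[C:9](c1ccco1)=[O:5]>>N#C[C:3]1=[N:1][O:4][C@:9](c2ccco2)(C(F)(F)F)[O:5]1`, and the chloro member, `Cl[C:3]#[N+:1][O-:4].FC(F)(F)[C:9](c1ccco1)=[O:5]>>FC(F)(F)[C@:9]1(c2ccco2)[O:4][N:1]=[C:3](Cl)[O:5]1`. Both use the same ketone, `[O:5]=[C:9](c1ccco1)C(F)(F)F`. Its C9 carries a trifluoromethyl group and a furan ring, and O5 is doubly bonded to C9. The other molecule is a chain of three atoms, C3, N1 and O4, with a formal positive charge on N1 and a formal negative charge on O4. The varied group sits directly on C3, an atom that gains a bond. Two bonds form, C3-O5 and O4-C9, while N1-C3 drops from a triple to a double bond and O5-C9 drops to a single bond. The product has a five-membered ring.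

The drawings leave several questions open. How high is the barrier in each member? What do the two new bonds look like at each transition state? How evenly do they change, and where does the step end?

We need the energies next, and unless something else is named, an energy here is an electronic energy at ωB97M-V/def2-TZVP on geometries from B3LYP-D3(BJ)/def2-SVP in the gas phase and a barrier is counted from the separated molecules. In the calculation, going from the cyano member to the chloro member lowers the barrier in electronic energy above the separated molecules at ωB97M-V/def2-TZVP//B3LYP-D3(BJ)/def2-SVP in the gas phase by 7.3 kcal/mol, from 16.2 kcal/mol to 8.9 kcal/mol.

Now to the transition states. The changed group sits on C3. The bond to ask about next is therefore the one that C3 makes to the ketone oxygen, C3-O5. Here, C3-O5 at the transition state of the chloro member, 1.96 Å, is longer than that bond at the transition state of the cyano member, 1.87 Å. The other new bond joins O4 to the ketone carbon, and O4-C9 at the transition state of the cyano member, 2.26 Å, is longer than that bond at the transition state of the chloro member, 2.20 Å.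

How far have these bonds come? For that question, bond orders are Wiberg bond orders in the IAO basis, at B3LYP-D3(BJ)/def2-SVP. The computed comparison is this: the mean share of their change in bond order that the two forming bonds have made at the transition state of the cyano member, 31%, and that at the transition state of the chloro member, 27%, are about the same. Looking at the chloro member alone, at the transition state of the chloro member, C3-O5 and O4-C9 are about equally far along. As for how evenly the two bonds change, the synchronicity at the transition state of the cyano member, 0.82, is smaller than that at the transition state of the chloro member, 0.93. On the position along the path, the transition state is early in both members.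

Where does the step end? The calculation places the two products like this: the reaction energy in electronic energy between the separate, relaxed molecules of the two sides at ωB97M-V/def2-TZVP//B3LYP-D3(BJ)/def2-SVP in the gas phase for the chloro member, -44.5 kcal/mol, is lower than that for the cyano member, -33.2 kcal/mol.

Does the C3-O5 distance at the transition state go along with the barrier in this pair?

In this pair the lower barrier in electronic energy above the separated molecules at ωB97M-V/def2-TZVP//B3LYP-D3(BJ)/def2-SVP in the gas phase goes with the longer C3-O5 distance at the transition state.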